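A: People quote one barrier for this step. What does that number count, and is there only one number for it?

B: Let us begin with the drawing, because everything else hangs on it: `CC[c:5]1[n:9][n:3][n:7](C)[n:2]1>>CC[C:5]#[N+:2][N-:7]C.[N:9]#[N:3]`. The ring of the reactant has five atoms, one carbon and four nitrogens. C5 carries the ethyl group and N7 carries the methyl group, with N2 lying between them. N9 and N3 carry no group at all. Now read across the arrow. C5-N9 breaks and N7-N3 breaks, and the pair N9 and N3, still joined to each other, leaves as `N#N`. What stays behind is an open chain: the ethyl group on C5, then N2 with a formal positive charge, then N7 with a formal negative charge and its methyl group, which is `CCC#[N+][N-]C`. The step drawn here, read from left to right, is a loss of dinitrogen from a 2,5-disubstituted tetrazole to a nitrile imine.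

So three questions are open. How high does the saddle point lie? From which starting point is that height counted? And what happens to the height when the same structures are treated at other levels? Let us take them in turn, with a convention in place. Barriers are counted from the reactant at its lowest located minimum; unless something else is named they are given in electronic energy, in the gas phase, at ωB97M-V/def2-TZVP//B3LYP-D3(BJ)/def2-SVP. On that footing, this step has a 51.0 kcal/mol barrier in electronic energy above the reactant at its lowest located minimum at ωB97M-V/def2-TZVP//B3LYP-D3(BJ)/def2-SVP in the gas phase.

Now the starting point. Only one molecule stands on the left of the arrow, so there are no two partners to separate and no complex of two to count from. The end of the path itself still offers a zero of its own. Counted from there, the calculation has a 51.0 kcal/mol barrier in electronic energy above the minimum at the reactant end of the path at ωB97M-V/def2-TZVP//B3LYP-D3(BJ)/def2-SVP in the gas phase.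

Next, the level. Leave every geometry untouched and change only the method that supplies the energies. Keeping the structures of the saddle point and of the minima on both sides as B3LYP-D3(BJ)/def2-SVP gave them, the barrier in electronic energy above the reactant at its lowest located minimum in the gas phase is 44.1 kcal/mol at B3LYP-D3(BJ)/def2-SVP, 50.3 kcal/mol at M06-2X/def2-TZVP, 51.0 kcal/mol at ωB97X-D/6-311+G(d,p), 54.8 kcal/mol at ωB97X-D/def2-SVP and 51.0 kcal/mol at ωB97M-V/def2-TZVP.

Each of these can also be set against the level that produced the geometries. Take the first comparison: going from B3LYP-D3(BJ)/def2-SVP to M06-2X/def2-TZVP//B3LYP-D3(BJ)/def2-SVP, in electronic energy in the gas phase, raises the barrier, counted from the reactant at its lowest located minimum, by 6.2 kcal/mol. The second runs like this: going from B3LYP-D3(BJ)/def2-SVP to ωB97X-D/6-311+G(d,p)//B3LYP-D3(BJ)/def2-SVP, in electronic energy in the gas phase, raises the barrier, counted from the reactant at its lowest located minimum, by 6.9 kcal/mol. The third uses a basis set of the kind the geometry had: going from B3LYP-D3(BJ)/def2-SVP to ωB97X-D/def2-SVP//B3LYP-D3(BJ)/def2-SVP, in electronic energy in the gas phase, raises the barrier, counted from the reactant at its lowest located minimum, by 10.7 kcal/mol.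

That leaves the question of where the step leads, once the dinitrogen has gone. The path ends with a 24.9 kcal/mol reaction energy in electronic energy between the minima at the two ends of the path at B3LYP-D3(BJ)/def2-SVP in the gas phase. It also has a 26.4 kcal/mol reaction energy in electronic energy between the minima at the two ends of the path at ωB97M-V/def2-TZVP//B3LYP-D3(BJ)/def2-SVP in the gas phase.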